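`C/[N:8]=[C:6](\C)[O:4][c:3]1ccc(F)cc1`

The bond to make is C3-N8 and the bond to break is C3-O4, in the reaction `C/[N:8]=[C:6](\C)[O:4][c:3]1ccc(F)cc1>>C[N:8]([C:6](C)=[O:4])[c:3]1ccc(F)cc1`. As drawn, from left to right, this step is a Chapman rearrangement. The left-hand structure is an aryl imidate, one neutral molecule in which O4 joins the ring carbon C3 to C6, and C6 stands in a double bond to N8. The right-hand structure is a tertiary amide, one neutral molecule built from the same atoms, in which N8 is the atom joined to the ring through C3. C3 stands para to the fluorine on the benzene ring. A methyl group sits on N8 and a second one on C6. With C3-O4 gone, O4 is bonded to C6 alone, and O4-C6 rises to a double bond. C6-N8 drops to a single bond, and N8 then has three single bonds, the new one to C3 among them. C6 changes from the imine carbon of the left-hand structure to the carbonyl carbon of the amide, and O4 from the bridging oxygen to the carbonyl oxygen. Throughout this class one molecule becomes another; a single level serves throughout, B3LYP-D3(BJ)/def2-SVP in the gas phase, for geometries and harmonic frequencies too; a reaction energy here is the product side's energy less the reactant side's, taken between the reactant and the product, each at its lowest located minimum. The electronic reaction energy of this step, -21.3 kcal/mol, becomes -20.7 kcal/mol with zero-point energy: the correction amounts to +0.6 kcal/mol. Zero-point energy is what vibrations hold even at absolute zero; as many molecules leave as entered, and what changes is how stiff the vibrations are. Whatever the class, over 14,077 computed steps in which one molecule becomes another, the largest with 26 non-hydrogen atoms, the median correction is 0.0 kcal/mol, four in five from -0.9 kcal/mol to +1.8 kcal/mol; for a step whose class is not counted, that gives: the electronic reaction energy as it stands, margin 1.8 kcal/mol. The 151 steps counted for this class have their median correction at +0.6 kcal/mol, and four in five of the corrections lie between +0.3 kcal/mol and +0.8 kcal/mol; this step lies inside that range. To estimate the reaction energy with zero-point energy of a further step of this class, add 0.6 kcal/mol to its electronic reaction energy and allow 0.3 kcal/mol, that range's farthest reach from its median; such a margin covers the correction alone and says nothing of how accurate either reaction energy is. Here the rule by the count of molecules leaves -21.3 kcal/mol as it stands, and the calculation gives -20.7 kcal/mol: a gap of 0.6 kcal/mol, inside that rule's margin of 1.8 kcal/mol. With the class's median, -21.3 kcal/mol plus 0.6 kcal/mol, the estimate for this step, -20.7 kcal/mol, meets the computed value to the tenth; here the class's rule comes nearer.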